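A: Here is the reaction as drawn: `c1cc(ccc1)-c1c(/[NH+:1]=[C:5](\C)c2ccc(F)cc2)nc(-c2ccccc2)s1.[c:3]1([nH:4]cc[cH:9]1)C.c1ccccc1OP([O-])(Oc1ccccc1)=O>>c1ccccc1-c1c(nc(-c2ccccc2)s1)[NH:1][C@@:5](C)([C@H:9]1[C:3](=[NH+:4]C=C1)C)c1ccc(cc1)F.c1cccc(OP(=O)([O-])Oc2ccccc2)c1`. The forecaster reasoned that this should be the carbon-carbon bond-forming event, with the neutral ring attacking through C9.

In kind, the step is an addition of an indole or pyrrole to an iminium ion, with a phosphate beside both.

B: What can be read off the drawing itself?

A: One new bond forms, C5-C9. C5 carries a methyl group, a fluorophenyl group and N1. C9 is a ring carbon of the pyrrole and is bonded to C3, which carries the ring's methyl group. C5-N1 and C9-C3 each drop to a single bond, and C3-N4 turns into a double bond. The formal positive charge stands on N1 in the substrate and on N4 in the product. The diphenyl phosphate is drawn alike on both sides.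

B: What should raise the barrier?

A: The forecaster argued that forming a fully substituted centre at C5 would be demanding. It reasoned that beta attack would be intrinsically less favourable than alpha attack. It thought that the tight ion pair would lower the electrophilicity of the iminium. The forecaster expected a clearly uphill step because the pyrrole ring would lose its aromatic character.

B: And how long should the forming bond be at the transition state?

A: The forecaster reasoned that an uphill step should give a somewhat late transition state. It argued that the strong cationic electrophile and the substitution at C5 should keep C5-C9 fairly long.

B: So what does the calculation give for the energies?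

A: Values are gas-phase free energy (298 K and 1 atm, Grimme's treatment of low modes), counted from the minimum at the start of the path, if nothing else is said; in that minimum the molecules lie together as a single complex. The origin of both energies and geometries is a neural network potential named OrbMol v2. The step as a whole carries a reaction energy of 15.4 kcal/mol from one end of the path to the other, the products staying together as an ion pair. Its saddle point comes with a 24.2 kcal/mol barrier. The blind guess of 20.0 kcal/mol for the barrier came out 4.2 kcal/mol too low. The barrier is that of a single initial conformer.

B: Now the bonds at that saddle point. What do they look like?

A: The Wiberg bond orders come from GFN2-xTB. The new bond and its neighbour at C5 show a bond order of 0.46 for C5-C9 at the saddle point and a bond order of 1.23 for C5-N1. Inside the ring the structure has a bond order of 1.21 for C9-C3 and a bond order of 1.44 for C3-N4.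

B: And the distance between the two carbons?

A: The optimised structures have C5-C9 at 1.59 Å at the product end and C5-C9 measuring 1.99 Å in the transition structure. The forecast of 2.10 Å for C5-C9 ended up 0.11 Å too long. The potential approximates ωB97M-V/def2-TZVPD. The energy of the saddle point was raised by four tenths of a kcal/mol, to match DFT on steps of this kind.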